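Student: When somebody quotes "the barrier" for this cycloaddition, which number do they mean?

Tutor: Let us begin with the drawn structures. In `COC(=O)[C:1](C)=[N+:8]=[N-:5]` the carbon C1 carries a methyl group and an ester group and is joined to N8, which is joined to the terminal N5. In `FC(F)(F)[C:3]#[CH:7]` the carbon C3 bears the trifluoromethyl group and C7 bears a hydrogen. The bonds C1-C3 and N5-C7 form, the reacting atoms make a ring of five atoms at the transition state, and the product is `COC(=O)[C@:1]1(C)[N:8]=[N:5][CH:7]=[C:3]1C(F)(F)F`.

A forecaster who saw only the structures reasoned that the ester group would make the diazo partner a weaker nucleophile, while it thought the trifluoromethyl group would make the alkyne a good electrophile. The forecaster judged that these two effects would roughly balance. It also expected repulsion between the groups on C1 and the trifluoromethyl group on C3 to add to the climb. For the reaction energy the forecaster argued that two pi bonds would be traded for two sigma bonds, and it thought the diazo unit should start high in energy.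

Before any energy, the convention: what follows is electronic energy at ωB97M-V/def2-TZVP on geometries from B3LYP-D3(BJ)/def2-SVP in the gas phase wherever nothing else is named, with each barrier counted from the separated molecules. For this saddle point the calculation finds a 13.5 kcal/mol barrier in electronic energy above the separated molecules at ωB97M-V/def2-TZVP//B3LYP-D3(BJ)/def2-SVP in the gas phase. On the height of the climb, the blind forecast of 21.0 kcal/mol for the barrier in electronic energy above the separated molecules at ωB97M-V/def2-TZVP//B3LYP-D3(BJ)/def2-SVP in the gas phase came out 7.5 kcal/mol too high. Across the whole step comes a reaction energy in electronic energy between the separate, relaxed molecules of the two sides at ωB97M-V/def2-TZVP//B3LYP-D3(BJ)/def2-SVP in the gas phase that comes to -54.1 kcal/mol. The blind forecast of -42.0 kcal/mol for the reaction energy in electronic energy between the separate, relaxed molecules of the two sides at ωB97M-V/def2-TZVP//B3LYP-D3(BJ)/def2-SVP in the gas phase came out 12.1 kcal/mol too high.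

Now the starting point of the count. The two partners can form a complex, and from there the same saddle point has a 17.9 kcal/mol barrier in electronic energy above the complex of the two partners at ωB97M-V/def2-TZVP//B3LYP-D3(BJ)/def2-SVP in the gas phase. At the level of the geometry itself, counted from the complex of the two partners the barrier in electronic energy at B3LYP-D3(BJ)/def2-SVP in the gas phase is 7.1 kcal/mol higher than counted from the separated molecules. Keep basis-set superposition in mind: with a double-zeta basis, partners that sit close use each other's basis functions, so the complex and the saddle point both come out a few kcal/mol too low relative to the separated molecules.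

Finally the level of theory, with the geometries kept the same: the barrier in electronic energy above the separated molecules in the gas phase, always with the saddle point and the minima on both sides as optimised at B3LYP-D3(BJ)/def2-SVP, comes to 8.8 kcal/mol at B3LYP-D3(BJ)/def2-SVP, 15.4 kcal/mol at M06-2X/def2-TZVP, 14.4 kcal/mol at ωB97X-D/6-311+G(d,p), 16.9 kcal/mol at ωB97X-D/def2-TZVP and 13.5 kcal/mol at ωB97M-V/def2-TZVP. Against the geometry's own level, going from B3LYP-D3(BJ)/def2-SVP to M06-2X/def2-TZVP//B3LYP-D3(BJ)/def2-SVP, in electronic energy in the gas phase, raises the barrier, counted from the separated molecules, by 6.7 kcal/mol. Likewise, going from B3LYP-D3(BJ)/def2-SVP to ωB97X-D/6-311+G(d,p)//B3LYP-D3(BJ)/def2-SVP, in electronic energy in the gas phase, raises the barrier, counted from the separated molecules, by 5.6 kcal/mol, and going from B3LYP-D3(BJ)/def2-SVP to ωB97X-D/def2-TZVP//B3LYP-D3(BJ)/def2-SVP, in electronic energy in the gas phase, raises the barrier, counted from the separated molecules, by 8.2 kcal/mol.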